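Both members share one skeleton, and the amino member is drawn as `C#C[CH:7](N)[C-:8]=[NH2+:3]>>C#C/[C:7](N)=[CH:8]/[NH2:3]`. C8 carries a formal negative charge and is double-bonded to N3, which carries the positive charge. C7, next to C8, bears H7, an ethynyl group and the group that varies: an amino group in `C#CC(N)[C-]=[NH2+]`, a hydroxy group in `C#CC(O)[C-]=[NH2+]`. The changed group thus sits directly on a reacting atom, the one that gives up its hydrogen.

What has to happen can be read off the drawings. C7-H7 breaks and C8-H7 forms. C7, C8 and H7 make up a ring of three atoms at the transition state. The products are `C#C/C(N)=C/N` and `C#C/C(O)=C/N`.

Which member should climb less? The forecaster reasoned that H7 would leave with hydridic character and that C7 would become electron-deficient as its bond to hydrogen stretches. It reasoned that a stronger lone-pair donor on C7 would steady this positive character and would also conjugate with the growing double bond. The forecaster judged the amino group to be the stronger donor, since nitrogen was thought to keep its lone pair more loosely than oxygen. The hydroxy hydrogen was also expected to lean on the lone pair of C8 in the reactant and so to add to the climb of that member.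

On the convention for energies: unless something else is named, an energy here is an electronic energy at ωB97M-V/def2-TZVP on geometries from B3LYP-D3(BJ)/def2-SVP in the gas phase, and a barrier is counted from the minimum at the reactant end of the path. On the barriers of the pair, the blind forecast that the amino member would have the lower barrier does not hold: the barrier in electronic energy above the minimum at the reactant end of the path at ωB97M-V/def2-TZVP//B3LYP-D3(BJ)/def2-SVP in the gas phase for the amino member, 24.9 kcal/mol, and that for the hydroxy member, 23.9 kcal/mol, are about the same. For the gap itself the calculation gives that the barrier in electronic energy above the minimum at the reactant end of the path at ωB97M-V/def2-TZVP//B3LYP-D3(BJ)/def2-SVP in the gas phase of the hydroxy member and that of the amino member lie 1.0 kcal/mol apart, which counts as about the same.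

Next come the two transition states. Here by bond order is meant the Wiberg bond order in the IAO basis, by charge the IAO charge, at B3LYP-D3(BJ)/def2-SVP. For the two bonds to H7 and the atoms around them, the calculation finds that the two members are about the same in the share of its change in bond order that C8-H7 has made, the share of its change in bond order that C7-H7 has made, the charge on C8 and the charge on H7, all at the transition state. As for the place on the path, the transition state is central in both members.

The varied group stands on C7. There the calculation finds that the charge on C7 at the transition state of the amino member, 0.05 e, is more negative than that at the transition state of the hydroxy member, 0.13 e.

Where does the step end? According to the calculation, the reaction energy in electronic energy between the minima at the two ends of the path at ωB97M-V/def2-TZVP//B3LYP-D3(BJ)/def2-SVP in the gas phase for the amino member, -37.0 kcal/mol, is lower than that for the hydroxy member, -35.4 kcal/mol.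

At the geometry's own level the calculation gives a barrier for the amino member of 22.9 kcal/mol in electronic energy above the minimum at the reactant end of the path at B3LYP-D3(BJ)/def2-SVP in the gas phase. Beside it stands a barrier for the hydroxy member of 21.2 kcal/mol in electronic energy above the minimum at the reactant end of the path at B3LYP-D3(BJ)/def2-SVP in the gas phase.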